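`CC(=O)[C:6]#[N+:3][O-:9].N#CC[N:5]=[CH2:4]`

Question: which bonds change when the nitrile oxide below meets the imine, and what barrier does the step have in two kinds of calculation?

An acetyl group sits on C6, the carbon end of the nitrile oxide `CC(=O)[C:6]#[N+:3][O-:9]`. C6 is triply bonded to N3, which carries the formal positive charge, and N3 is bonded to O9, which carries the formal negative charge. In the imine `N#CC[N:5]=[CH2:4]`, N5 bears a cyanomethyl group and is double-bonded to C4, a bare methylene end. The step as drawn is `CC(=O)[C:6]#[N+:3][O-:9].N#CC[N:5]=[CH2:4]>>CC(=O)[C:6]1=[N:3][O:9][CH2:4][N:5]1CC#N`. The step drawn here, read from left to right, is a 1,3-dipolar cycloaddition of a nitrile oxide to an imine.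

The two ends of the nitrile oxide each take one end of the imine: C6-N5 forms and O9-C4 forms. In the same step the triple bond C6-N3 becomes a double bond, and N5-C4 drops to a single bond. The formal charges on N3 and O9 are gone from the drawing. New in the product `CC(=O)[C:6]1=[N:3][O:9][CH2:4][N:5]1CC#N` is a five-membered ring, in which C6 bears the acetyl group, N5 the cyanomethyl group, and C4 stands as a methylene between O9 and N5.

Electronic energies in the gas phase, barriers from the separated molecules; both levels on geometries from B3LYP-D3(BJ)/def2-SVP. At B3LYP-D3(BJ)/def2-SVP this step's barrier is 3.1 kcal/mol, at ωB97M-V/def2-TZVP 8.1 kcal/mol: a move by +5.0 kcal/mol. In its class 76 steps are computed alike, median move +4.3 kcal/mol; between +3.4 kcal/mol and +5.4 kcal/mol fall eight of ten moves: this step lies inside that span. Take what B3LYP-D3(BJ)/def2-SVP gives for the barrier of a next step computed alike, add the class's median, and the result estimates the ωB97M-V/def2-TZVP barrier within an allowance of 1.1 kcal/mol: of the steps counted, eight of ten or more bear that out. By themselves this step's two barriers differ by 5.0 kcal/mol; the median puts the sum at 7.4 kcal/mol, a distance of 0.7 kcal/mol: within the allowance. This step is itself among the 76 steps counted.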